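Start with what the forecaster had in front of it: the structures of the two molecules, the bonds that change, the level and the medium, and what was asked. It had no number from the calculation: no energy, no distance, no charge. You get the same view: `CC(=O)[N-:3]/[N+:9](C)=[N:7]/C.N#CC[CH:4]=[CH2:2]>>CC(=O)[N:3]1[N:9](C)[N:7](C)[C@H:4](CC#N)[CH2:2]1`. As drawn, from left to right, this step is a 1,3-dipolar cycloaddition of an azimine to an alkene. Partner A is `C/[N:7]=[N+:9](\C)[N-:3]C(C)=O`, which bears N3, N7 and N9, and partner B is `[CH2:2]=[CH:4]CC#N`, which bears C2 and C4.

Read the drawing with me. In partner A, three nitrogens run in a chain. N3 carries the acetyl group and the formal negative charge, N9 carries a methyl group and the formal positive charge, and N7 carries a methyl group and a double bond to N9. In partner B, C4 bears the cyanomethyl group and C2 is the methylene end of the double bond. Two bonds form, N7-C4 and N3-C2. N7-N9 drops to a single bond and C4-C2 drops to a single bond. The product is a five-membered ring of three nitrogens and two carbons.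

What would you make of that with no computer at hand? The forecaster reasoned that the acetyl group would pull electron density out of N3, and that N7, with only a methyl group, would be the electron-rich end. It expected the larger orbital coefficient of the alkene on C2. The forecaster concluded that N3-C2 should be the more advanced bond, and that N7-C4 should trail it. It guessed a shorter N3-C2 than N7-C4 at the transition state. The forecaster judged azimines to be compact, high-energy dipoles with a small frontier gap. From that it guessed a barrier above the complex of the partners. The forecaster reasoned that two pi bonds becoming two sigma bonds should release much energy, and that this should push the transition state toward the reactant side. It thought that the uneven bonds and the bending of the dipole would keep it from being very early, and it concluded that the transition state would be central.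

Now to the calculation. Is there a saddle point joining these two ends? The exo transition state has a single imaginary frequency of 342i cm-1, and along the path the bonds change in one stage.

How long are the forming bonds there? The optimised structure has an N7-C4 distance of 2.13 Å at the transition state. The forecast of 2.35 Å for N7-C4 was 0.22 Å too long. For the other forming bond it has an N3-C2 distance of 2.07 Å. The forecast of 2.15 Å for N3-C2 was 0.08 Å too long, which counts as a hit. N3-C2 at the transition state, 2.07 Å, is shorter than N7-C4, 2.13 Å. The finished ring has an N7-C4 distance of 1.46 Å at the product end of the path and an N3-C2 distance of 1.46 Å.

How far have the bonds come at the saddle point? For that you need one convention: the charges are IAO charges and the bond orders are of Wiberg's kind, in the IAO basis, at B3LYP-D3(BJ)/def2-SVP. The two forming bonds show an N7-C4 bond order of 0.39 at the transition state and an N3-C2 bond order of 0.39. In the frameworks of the two partners you read an N7-N9 bond order of 1.33 and a C4-C2 bond order of 1.48. N7-C4 stands at 40% of its change in bond order, and N3-C2 stands at 39% of its change in bond order. On average the two forming bonds stand at 39% of their change in bond order, with a synchronicity of 1.00 at the transition state. N7-C4 and N3-C2 are about equally far along at the transition state. Of the stretching of the two forming bonds in the imaginary mode, N7-C4 makes up 50%. The blind forecast that the transition state would be central does not hold: the saddle point is early.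

What does all this cost? One more convention comes first: unless something else is named, barriers are counted from the complex of the two partners and given in electronic energy, in the gas phase, at ωB97M-V/def2-TZVP//B3LYP-D3(BJ)/def2-SVP. The step as a whole comes out with a reaction energy of -32.1 kcal/mol in electronic energy between the minima at the two ends of the path at ωB97M-V/def2-TZVP//B3LYP-D3(BJ)/def2-SVP in the gas phase.

Next, split the climb into the price of distorting each partner and what the partners gain from each other. The 9.2 kcal/mol of electronic energy to distort partner A, the 11.2 kcal/mol of electronic energy to distort partner B and the electronic interaction energy of -16.9 kcal/mol between them add up to the barrier of 3.5 kcal/mol in electronic energy above the separated molecules at B3LYP-D3(BJ)/def2-SVP in the gas phase.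

And the number you came for? The step has a barrier that comes to 18.9 kcal/mol in electronic energy above the complex of the two partners at ωB97M-V/def2-TZVP//B3LYP-D3(BJ)/def2-SVP in the gas phase. The blind forecast of 14.0 kcal/mol for the barrier in electronic energy above the complex of the two partners at ωB97M-V/def2-TZVP//B3LYP-D3(BJ)/def2-SVP in the gas phase was 4.9 kcal/mol too low.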